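I start with what is drawn: `C=C/[CH:4]=[N+:1](\C)[CH2-:3]` and `c1cncc([C:8]#[CH:5])c1`. In the first molecule, N1 carries a methyl group and the formal positive charge. C3 is a methylene end with the formal negative charge. C4 is double-bonded to N1, and it carries a vinyl group. In the second molecule, C8 carries the pyridine ring. C5 carries only hydrogen. That gives me two ends on each side, so there are two ways to pair them.

One pairing is the substituted carbon at unsubstituted carbon path, `C=C/[CH:4]=[N+:1](\C)[CH2-:3].c1cncc([C:8]#[CH:5])c1>>C=C[C@@H:4]1[N:1](C)[CH2:3][C:8](c2cccnc2)=[CH:5]1`. Here C4-C5 forms and C3-C8 forms. The other pairing is the substituted carbon at substituted carbon path, `C=C/[CH:4]=[N+:1](\C)[CH2-:3].c1cncc([C:8]#[CH:5])c1>>C=C[C@H:4]1[N:1](C)[CH2:3][CH:5]=[C:8]1c1cccnc1`. Here C4-C8 forms and C3-C5 forms. On each path, C4-N1 drops to a single bond, and C5-C8 drops from a triple to a double bond. Each product is a five-membered ring that holds N1. I check the neighbours in the two rings. With C4 joined to C8, the vinyl group and the pyridine ring sit on adjacent ring atoms. With C4 joined to C5, that carbon stands between the two groups.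

What I want to know is how high each barrier stands. Before any energy, I set down the forecast made from the structures. The forecaster reasoned that the vinyl group would put the largest coefficient of the occupied orbital on C4. It reasoned that the pyridine ring would leave the largest coefficient of the accepting orbital on C5. It expected that large would pair with large, which would join C4 to C5 and C3 to C8. It argued that the two groups would get in each other's way on neighbouring carbons. The forecaster expected that the substituted carbon at unsubstituted carbon path would have the lower barrier, and it guessed a size for the gap.

Here the level is ωB97M-V/def2-TZVP//B3LYP-D3(BJ)/def2-SVP in the gas phase, energies are told in electronic energy and a barrier is measured from the separated molecules, save where something else is named. On the two barriers, the blind forecast that the substituted carbon at unsubstituted carbon path would have the lower barrier does not hold: the barrier in electronic energy above the separated molecules at ωB97M-V/def2-TZVP//B3LYP-D3(BJ)/def2-SVP in the gas phase on the substituted carbon at substituted carbon path, -1.9 kcal/mol, is lower than that on the substituted carbon at unsubstituted carbon path, -0.8 kcal/mol. The blind forecast of 2.5 kcal/mol for the gap by which the substituted carbon at unsubstituted carbon path would lie below the other, both barriers taken in electronic energy above the separated molecules at ωB97M-V/def2-TZVP//B3LYP-D3(BJ)/def2-SVP in the gas phase, came out 3.6 kcal/mol too large.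

I commit to the result for the two paths: the substituted carbon at substituted carbon path is favoured over the substituted carbon at unsubstituted carbon path, of the paths computed. Side by side, the barrier in electronic energy above the separated molecules at ωB97M-V/def2-TZVP//B3LYP-D3(BJ)/def2-SVP in the gas phase of the substituted carbon at unsubstituted carbon path lies 1.1 kcal/mol above that of the substituted carbon at substituted carbon path.

Next I look inside the two transition states. Bond orders are Wiberg bond orders in the IAO basis, at B3LYP-D3(BJ)/def2-SVP. The transition state is early in both paths. I take the substituted carbon at unsubstituted carbon path now. C4-C5 has covered 24% of the way to its product bond order at the transition state of the substituted carbon at unsubstituted carbon path, and C3-C8 has covered 18% of the way to its product bond order. Then I turn to the substituted carbon at substituted carbon path. C4-C8 has covered 7% of the way to its product bond order at the transition state of the substituted carbon at substituted carbon path, and C3-C5 has covered 18% of the way to its product bond order.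

I set the two saddle points beside each other, one question at a time. For the bonds as a pair, the mean share of their change in bond order that the two forming bonds have made at the transition state of the substituted carbon at unsubstituted carbon path, 21%, is larger than that at the transition state of the substituted carbon at substituted carbon path, 13%. For the balance between them, the synchronicity at the transition state of the substituted carbon at unsubstituted carbon path, 0.86, is larger than that at the transition state of the substituted carbon at substituted carbon path, 0.56.

What about the two products? The reaction energy in electronic energy between the separate, relaxed molecules of the two sides at ωB97M-V/def2-TZVP//B3LYP-D3(BJ)/def2-SVP in the gas phase on the substituted carbon at substituted carbon path, -83.6 kcal/mol, and that on the substituted carbon at unsubstituted carbon path, -83.9 kcal/mol, are about the same.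

One check remains on the barriers: the barrier in electronic energy above the separated molecules at B3LYP-D3(BJ)/def2-SVP in the gas phase on the substituted carbon at unsubstituted carbon path, -2.9 kcal/mol, is higher than that on the substituted carbon at substituted carbon path, -5.9 kcal/mol.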